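Question: for the addition of `[H][H]` to `[H]/[N:8]=[NH+:6]/[CH2-:9]`, which gives `CNN`, how high is the barrier, and by how much does the number move when the level of theory is changed?

Answer. Two bonds have to be made and one has to be broken. C9-Ha forms at the methylene end, N8-Hb forms at the terminal nitrogen, and Hb-Ha breaks. With the labels in place the reaction is `[H]/[N:8]=[NH+:6]/[CH2-:9].[H][H]>>[NH2:8][NH:6][CH3:9]`. In the reactant, C9 is drawn with a negative formal charge, the central nitrogen N6 with a positive one, and N6 is drawn doubly bonded to N8. In the product every bond along the chain from C9 through N6 to N8 is drawn single, and no formal charge remains. The two hydrogen atoms of the small molecule end up on the two ends of this three-atom chain, Ha on carbon and Hb on nitrogen. At the saddle point the reacting atoms C9, N6, N8, Hb and Ha form a ring of five atoms.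

The saddle point and the minima on both sides were optimised at B3LYP-D3(BJ)/def2-SVP in the gas phase, and every other level enters as a single point on those geometries. A convention is needed at this point: energies are given in electronic energy at B3LYP-D3(BJ)/def2-SVP in the gas phase, unless something else is named, and a barrier is counted from the separated molecules.

How high is the climb at the geometry's own level? The calculation gives a 14.3 kcal/mol barrier in electronic energy above the separated molecules at B3LYP-D3(BJ)/def2-SVP in the gas phase.

What does the dispersion term contribute to that number? With the term left out, the calculation gives a 16.6 kcal/mol barrier in electronic energy above the separated molecules at B3LYP/def2-SVP//B3LYP-D3(BJ)/def2-SVP in the gas phase. Put as a difference, at B3LYP-D3(BJ)/def2-SVP, in electronic energy, the D3(BJ) dispersion term lowers the barrier, counted from the separated molecules, by 2.3 kcal/mol.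

What comes out at the next level in the series? There the calculation gives a 19.4 kcal/mol barrier in electronic energy above the separated molecules at M06-2X/def2-TZVP//B3LYP-D3(BJ)/def2-SVP in the gas phase. Against the geometry's own level, going from B3LYP-D3(BJ)/def2-SVP to M06-2X/def2-TZVP//B3LYP-D3(BJ)/def2-SVP, in electronic energy in the gas phase, raises the barrier, counted from the separated molecules, by 5.1 kcal/mol.

And at the last level of the series? Here the calculation gives a 17.1 kcal/mol barrier in electronic energy above the separated molecules at ωB97M-V/def2-TZVP//B3LYP-D3(BJ)/def2-SVP in the gas phase. For this last step the calculation finds that going from B3LYP-D3(BJ)/def2-SVP to ωB97M-V/def2-TZVP//B3LYP-D3(BJ)/def2-SVP, in electronic energy in the gas phase, raises the barrier, counted from the separated molecules, by 2.8 kcal/mol.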